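Look at what the drawing puts on and next to the reacting atoms: `Cl[C:7]1=[CH:8][CH:5]=[CH:9]C1.COC(=O)[CH:3]=[CH2:1]>>COC(=O)[C@H:3]1[C@@H:9]2C[C@@:7](Cl)([CH:8]=[CH:5]2)[CH2:1]1`. As drawn, from left to right, this step is a Diels-Alder reaction.

What does the left-hand molecule carry? It is a five-membered carbon ring whose two double bonds, C7-C8 and C5-C9, are joined through the single bond C8-C5. Chlorine sits on C7, one end of the diene. C9, the other end, bears one hydrogen, and the inner carbons C8 and C5 bear one hydrogen each. An unlabelled methylene carbon closes the ring by linking C7 to C9.

And the second molecule? It has one carbon-carbon double bond, C1-C3. C3 bears the methyl ester group and one hydrogen, and C1 is a methylene end with two hydrogens.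

Which bonds change? Two new bonds form. C7-C1 forms, joining the chlorine-bearing carbon to the methylene end. C9-C3 forms, joining the other diene end to the ester-bearing carbon. C7-C8 drops to a single bond, C5-C9 drops to a single bond, and C1-C3 drops to a single bond. C8-C5 rises to a double bond. As drawn, no bond breaks.

What is new in the product? A six-membered carbon ring, spanned by the unlabelled methylene as a one-carbon bridge between C7 and C9. Chlorine now sits on a bridgehead carbon, C7, and the ester group stays on C3, which is a ring carbon next to C1, now a ring methylene.

Geometries from B3LYP-D3(BJ)/def2-SVP; on them electronic energies in the gas phase, barriers from the separated molecules. This step's barrier is 7.2 kcal/mol at B3LYP-D3(BJ)/def2-SVP and 12.7 kcal/mol at ωB97M-V/def2-TZVP: it moves by +5.5 kcal/mol. Of its class 3,831 steps are computed alike: for them that move has a median of +6.7 kcal/mol, and eight of ten lie between +4.2 kcal/mol and +8.0 kcal/mol: this step lies inside that span. A next step of this class computed alike: its barrier at B3LYP-D3(BJ)/def2-SVP plus the class's median, give or take 2.5 kcal/mol, is what to expect at ωB97M-V/def2-TZVP: it held in eight of ten or more of these steps. Tried on this step: 13.9 kcal/mol expected, 12.7 kcal/mol found at ωB97M-V/def2-TZVP: off by 1.2 kcal/mol, inside the allowance.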